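Two structures, one reaction, and I start from the drawing: `N#CC[N:8]=[N+:3]=[N-:9].O=[N+]([O-])c1ccc([C:7]#[CH:2])cc1>>N#CC[n:8]1[n:3][n:9][c:7](-c2ccc([N+](=O)[O-])cc2)[cH:2]1`. The forecaster thought first that both molecules were electron-poor. The step drawn here, read from left to right, is a 1,3-dipolar cycloaddition of an azide to an alkyne. Partner A is `N#CC[N:8]=[N+:3]=[N-:9]`, which bears N3, N8 and N9, and partner B is `[CH:2]#[C:7]c1ccc([N+](=O)[O-])cc1`, which bears C2 and C7.

I fix the atoms before anything else. N8 carries the cyanomethyl group. N3 sits between N8 and N9, and N9 is the terminal nitrogen. C7 carries the nitrophenyl ring, and C2 is the terminal carbon with its hydrogen. Two bonds form, N8-C2 and N9-C7. The product has a five-membered ring.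

Lengths next. The forecaster mistook N9 for the more nucleophilic end, which in an azide is the substituted nitrogen, here N8. It expected the aryl ring on C7 to resist bending at that carbon. So N9-C7 should be the longer contact. N8-C2 at the terminal carbon should be the shorter one. The look of the saddle point comes after that. The forecaster pictured both fragments as clearly bent there. It concluded that the transition state should be central.

That leaves the first thought. The forecaster reasoned that the nitrophenyl group pulled density from the triple bond. It reasoned that the cyanomethyl group pulled density from the azide. It argued that two such molecules should pair poorly in either orbital sense. It expected no strong lowering of the barrier, with only small help from the nitro group. It judged that bending the azide and the alkyne should carry the cost. Partly breaking the aryl conjugation at C7 should add to it.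

Now I leave the drawing and turn to the calculation. The path comes up for inspection. The path has a single stage, and the saddle point carries a single imaginary frequency of 413i cm-1.

I begin with the terminal carbon. The optimised structure has N8-C2 at 2.13 Å at the transition state. The forecast of 2.15 Å for N8-C2 came out 0.02 Å too long, which counts as a hit. I move to the carbon with the ring. The same structure has N9-C7 at 2.27 Å. The forecast of 2.28 Å for N9-C7 came out 0.01 Å too long, which counts as a hit. The finished ring has N8-C2 at 1.36 Å at the product end of the path and N9-C7 at 1.37 Å.

Next, the charges are IAO charges and the bond orders are of Wiberg's kind, in the IAO basis, at B3LYP-D3(BJ)/def2-SVP. The saddle point shows a bond order of 0.30 for N8-C2 at the transition state and a bond order of 0.26 for N9-C7. The bonds inside the two partners stand at a bond order of 2.18 for N3-N9 and a bond order of 2.49 for C2-C7. Now the progress of the new bonds. N8-C2 has made 23% of its change in bond order, and N9-C7 has made 20% of its change in bond order. On average the two forming bonds stand at 22% of their change in bond order, with a synchronicity of 0.91 at the transition state. The blind forecast that the transition state would be central does not hold: this is an early transition state.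

Orbitals, briefly. The gap from the HOMO of partner A to the LUMO of partner B at B3LYP-D3(BJ)/def2-SVP, 5.1 eV, is smaller than the gap from the HOMO of partner B to the LUMO of partner A at B3LYP-D3(BJ)/def2-SVP, 5.7 eV.

Energies are the last thing on my list. Energies are given in electronic energy at ωB97M-V/def2-TZVP//B3LYP-D3(BJ)/def2-SVP in the gas phase and a barrier is counted from the separated molecules, unless something else is named. Over the whole step, the calculation gives a reaction energy of -74.4 kcal/mol at ωB97M-V/def2-TZVP//B3LYP-D3(BJ)/def2-SVP in the gas phase, in electronic energy, between the separate, relaxed molecules of the two sides. The climb to the saddle point comes out as a barrier of 19.4 kcal/mol at ωB97M-V/def2-TZVP//B3LYP-D3(BJ)/def2-SVP in the gas phase, in electronic energy, above the separated molecules. The blind forecast of 23.0 kcal/mol for the barrier in electronic energy above the separated molecules at ωB97M-V/def2-TZVP//B3LYP-D3(BJ)/def2-SVP in the gas phase came out 3.6 kcal/mol too high.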